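Exam question: for the step `CCC(=O)[C:9](=[CH2:1])[CH2:8][O:2][S@@:3](C)=O>>CCC(=O)[C:9]([CH2:1][S@:3](C)(=O)=[O:2])=[CH2:8]`, how far does the barrier differ among levels of theory applied to the same optimised structures?

At the saddle point, the ring of atoms in which the bonds change has five members: C1, C9, C8, O2 and S3. The drawn reactant shows how they are linked. C9 carries the ketone group, is double-bonded to the methylene carbon C1 and is single-bonded to C8. C8 holds O2, and O2 is bonded to S3, which bears a methyl group and a second oxygen. In the drawn product, S3 is bonded to C1 and carries two doubly bonded oxygens, one of them O2.

From these structures, C1-S3 forms and C8-O2 breaks. The carbon-carbon double bond changes place: C1-C9 drops to a single bond and C9-C8 rises to a double bond. O2-S3 rises to a double bond. The step drawn here, read from left to right, is a [2,3] rearrangement of an allyl sulfinate to an allyl sulfone.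

What is open can be put as questions. How high is the barrier to this step? What does the dispersion term contribute to it? What does each change of basis set or functional do to it? And what sign does the reaction energy carry at each level?

The saddle point and the minima on both sides were optimised at B3LYP-D3(BJ)/def2-SVP, and every other level here is a single point on those structures. The level is B3LYP-D3(BJ)/def2-SVP in the gas phase and the energies are given in electronic energy, unless something else is named; a barrier is counted from the reactant at its lowest located minimum.

The shifts come before the barriers, and the first item is the dispersion term. At B3LYP-D3(BJ)/def2-SVP, in electronic energy, the D3(BJ) dispersion term lowers the barrier, counted from the reactant at its lowest located minimum, by 1.1 kcal/mol. The next level keeps the functional and changes the basis set. Set against B3LYP-D3(BJ)/def2-SVP, B3LYP-D3(BJ)/6-31G(d)//B3LYP-D3(BJ)/def2-SVP lowers the barrier, counted from the reactant at its lowest located minimum, by 1.6 kcal/mol, both in electronic energy in the gas phase. The one after it keeps the basis set and changes the functional. Set against B3LYP-D3(BJ)/def2-SVP, PBE0-D3(BJ)/def2-SVP//B3LYP-D3(BJ)/def2-SVP moves the barrier, counted from the reactant at its lowest located minimum, by 0.7 kcal/mol, which counts as about the same, both in electronic energy in the gas phase. The final level changes both functional and basis set. Set against B3LYP-D3(BJ)/def2-SVP, ωB97X-D/def2-TZVP//B3LYP-D3(BJ)/def2-SVP lowers the barrier, counted from the reactant at its lowest located minimum, by 1.2 kcal/mol, both in electronic energy in the gas phase.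

How high, then, is the climb itself? Keeping the structures of the saddle point and of the minima on both sides as B3LYP-D3(BJ)/def2-SVP gave them, the barrier in electronic energy above the reactant at its lowest located minimum in the gas phase is 34.1 kcal/mol at B3LYP-D3(BJ)/def2-SVP, 35.2 kcal/mol at B3LYP/def2-SVP, 32.5 kcal/mol at B3LYP-D3(BJ)/6-31G(d), 34.8 kcal/mol at PBE0-D3(BJ)/def2-SVP and 32.9 kcal/mol at ωB97X-D/def2-TZVP.

There remains the whole step, from the allyl sulfinate to the allyl sulfone, with the levels in the same sequence. The calculation starts from a reaction energy of 1.5 kcal/mol between the reactant and the product, each at its lowest located minimum, in electronic energy at B3LYP-D3(BJ)/def2-SVP in the gas phase. Next comes a reaction energy of 2.5 kcal/mol between the reactant and the product, each at its lowest located minimum, in electronic energy at B3LYP/def2-SVP//B3LYP-D3(BJ)/def2-SVP in the gas phase. After it stands a reaction energy of -2.7 kcal/mol between the reactant and the product, each at its lowest located minimum, in electronic energy at B3LYP-D3(BJ)/6-31G(d)//B3LYP-D3(BJ)/def2-SVP in the gas phase. Then comes a reaction energy of -2.4 kcal/mol between the reactant and the product, each at its lowest located minimum, in electronic energy at PBE0-D3(BJ)/def2-SVP//B3LYP-D3(BJ)/def2-SVP in the gas phase. The sequence closes with a reaction energy of -14.8 kcal/mol between the reactant and the product, each at its lowest located minimum, in electronic energy at ωB97X-D/def2-TZVP//B3LYP-D3(BJ)/def2-SVP in the gas phase.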